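`Cl[C:9]#[N+:2][O-:7].C[C:6](C)=[S:4]>>C[C:6]1(C)[O:7][N:2]=[C:9](Cl)[S:4]1`

`Cl[C:9]#[N+:2][O-:7].COC[C:6](C)=[S:4]>>COC[C@@:6]1(C)[O:7][N:2]=[C:9](Cl)[S:4]1`

The pair shown is made of two reactions of a single class: each time, from left to right as drawn, a 1,3-dipolar cycloaddition of a nitrile oxide to a thiocarbonyl group.

One group separates the two reactions: the methyl member has two methyl groups on C6, and in the methoxymethyl member one of these is a methoxymethyl group. The left-hand side of each reaction holds two molecules. One is the nitrile oxide, with chlorine on C9, C9 triply bonded to N2, and N2 bonded to O7; N2 bears a positive and O7 a negative formal charge. The other is the thiocarbonyl compound, with C6 double-bonded to S4. The right-hand side of each reaction holds a single molecule, an uncharged ring of five atoms in the order C6, O7, N2, C9, S4. Two bonds are new there: C9-S4 forms, and O7-C6 forms. C9-N2 drops to a double bond and S4-C6 drops to a single bond; every atom pair bonded on the left-hand side remains bonded on the right-hand side. The changed group stands directly on C6, an atom whose bonds change: on the thiocarbonyl carbon at the left, on the ring carbon bonded to O7 and S4 at the right. Its methylene carbon is the atom bonded to C6, and its oxygen, bonded to that methylene carbon, lies outside the ring. In the methoxymethyl member's product, C6 is a stereocentre, drawn in one configuration.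

Reactants and products keep the structures optimised at B3LYP-D3(BJ)/def2-SVP, where their harmonic frequencies are computed as well; the four reaction energies are computed at B3LYP-D3(BJ)/def2-SVP for the gas phase; one definition serves both members: right-hand side less left-hand side, taken between the separate, relaxed molecules of the two sides; a difference of 1.0 kcal/mol or less is too close to call; above that, the lower reaction energy is the more negative or less positive one; zero-point correction means adding, for each molecule, the energy that its harmonic vibrations keep at absolute zero.

In electronic energy the reaction energy of the methyl member is -49.1 kcal/mol and that of the methoxymethyl member -50.2 kcal/mol; the two differ by 1.1 kcal/mol, with the methoxymethyl member the lower.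

The methyl member's reaction energy in the zero-point-corrected energy amounts to -45.7 kcal/mol, the methoxymethyl member's to -47.1 kcal/mol; the difference comes to 1.4 kcal/mol, and the lower value belongs to the methoxymethyl member.

The methoxymethyl member's reaction energy less the methyl member's equals the energy of an exchange on paper, in which the methoxymethyl member's reaction runs forwards and the methyl member's backwards.

The methyl member's reaction energy shifts by +3.4 kcal/mol between electronic energy and the zero-point-corrected energy; the methoxymethyl member's shifts by +3.1 kcal/mol; that takes the difference from -1.1 kcal/mol to -1.4 kcal/mol: a change of 0.3 kcal/mol.

In this class, where 83 pairs of 59 reactions are counted, this change of the kind of energy shifts a reaction energy by 3.6 kcal/mol and the difference within a pair by 0.8 kcal/mol, median sizes; in eight pairs out of ten the difference changes by at most 1.2 kcal/mol; 55 pairs can be ranked in electronic energy, and in the zero-point-corrected energy the ranking is unchanged in 52, reversed in none and lost, as too close, in 3; this pair was itself counted for the class.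

In the case of one more pair from this class, the difference in electronic energy serves as the estimate in the zero-point-corrected energy, to within 1.2 kcal/mol eight times out of ten; in 52 of the 55 ranked pairs the lower member stays the same; one reaction energy alone shifts by 3.6 kcal/mol in the median, at least double the 0.8 kcal/mol of a difference; what is measured is the change of the kind of energy, not the error of the harmonic treatment.

This pair: a change of 0.3 kcal/mol in the difference, within the 1.2 kcal/mol that covers eight pairs in ten; the methoxymethyl member stays the lower member, in electronic energy and in the zero-point-corrected energy.

How often such an estimate holds was counted on some computed cases of the class; for further cases it may hold less often.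

The electronic reaction energies are better taken from ωB97M-V/def2-TZVP, which on the same geometries gives -57.1 kcal/mol for the methyl member and -57.7 kcal/mol for the methoxymethyl member.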